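Bonds to make and break across `C[S:6][O:2][C@@H:1](c1ccc(Br)cc1)[C:7]#[CH:8]>>C[S@@:6]([CH:8]=[C:7]=[CH:1]c1ccc(Br)cc1)=[O:2]`: C8-S6 forms, C1-O2 breaks. As drawn, from left to right, this step is a [2,3]-sigmatropic rearrangement of a propargylic sulfenate to an allenyl sulfoxide.

Reactant side: the sulfenate, with a methyl group on S6, S6 singly bonded to O2, and O2 singly bonded to C1. C1 carries one hydrogen, a para-bromophenyl ring and the alkyne carbon C7. C7 is triple-bonded to C8, the alkyne end, which has one hydrogen. S6 and C8 share no bond on this side. Product side: the allenyl sulfoxide. S6 now carries the methyl group, O2 and C8. C8, C7 and C1 make up the allene, with C7 in the middle, double-bonded to both neighbours. C8 has one hydrogen and S6 as its substituents; C1 has one hydrogen and the para-bromophenyl ring. O2-S6 rises to a double bond. C7-C1 rises to a double bond. C8-C7 is drawn triple in the reactant and double in the product. The drawing fixes the configuration at C1 in the reactant and at S6 in the product.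

All energies are electronic energies in the gas phase; the two levels differ in how the energy is computed, not in the structures: the geometries are those of B3LYP-D3(BJ)/def2-SVP; each reaction energy is taken between the reactant and the product, each at its lowest located minimum. This step's reaction energy reads -4.3 kcal/mol at M06-2X/def2-TZVP and -6.2 kcal/mol at ωB97M-V/def2-TZVP, a shift of -1.9 kcal/mol. Within the class, over 138 counted steps, the shift has its median at -2.6 kcal/mol; -3.4 kcal/mol to -1.9 kcal/mol holds eight of ten; among those counted, this step lies at the upper end of that span. Given a further step of the class, take 2.6 kcal/mol off its reaction energy at M06-2X/def2-TZVP to estimate the one at ωB97M-V/def2-TZVP, with a margin of 0.8 kcal/mol, as far as that span reaches from the median; the margin is on the shift between the two levels alone, not on how accurate either level is. Worked on this step, -4.3 kcal/mol less 2.6 kcal/mol makes -6.9 kcal/mol; the value computed at ωB97M-V/def2-TZVP is -6.2 kcal/mol, 0.7 kcal/mol away, inside the margin; if the 2.6 kcal/mol is left out, the gap comes to 1.9 kcal/mol.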